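`C/[N+:3]([CH2-:1])=[CH:10]/[C:9](C)=[O:7].N#CC[CH:8]=[CH2:4]>>C[N:3]1[CH2:1][C@@H:8](CC#N)[CH2:4][C@@H:10]1[C:9](C)=[O:7]`

`C/[N+:3]([CH2-:1])=[CH:10]/[C:9](C)=O.C[CH:8]=[CH2:4]>>C[N:3]1[CH2:1][C@@H:8](C)[CH2:4][C@@H:10]1[C:9](C)=O`

Read from left to right, both reactions drawn here are of one class: each is a 1,3-dipolar cycloaddition of an azomethine ylide to an alkene.

The one change between the two drawings sits on C8 of the alkene: the cyanomethyl member carries a cyanomethyl group there, and the methyl member carries a methyl group. The methyl member's alkene is propene, and the cyanomethyl member's alkene is that skeleton with a cyano group on the methyl carbon. The ylide is one and the same molecule in both reactions. Its nitrogen, N3, carries a methyl group and a positive charge. C1 is a methylene end with the negative charge, and C10 is double-bonded to N3 and holds an acetyl group through C9. In the alkene, C4 is the terminal methylene and C8 is the carbon bearing the changed group. Two bonds form, the same two in both members: C10-C4 and C1-C8. Nothing is cut as drawn. C4-C8 drops to a single bond, and the ylide's carbon-nitrogen double bond ends as a single bond too. The changed group stands directly on C8, an atom that gains a bond. In the cyanomethyl member the cyano group is joined to that atom through one methylene. Each product is a pyrrolidine, with five ring atoms. The ring runs N3, C1, C8, C4, C10 and back to N3. The acetyl group stays on C10, the changed group on C8, and the methyl group on N3.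

One set of geometries, from B3LYP-D3(BJ)/def2-SVP, serves both levels; no lower barrier is named where the two lie within 1.0 kcal/mol; for either member a barrier is the height above the separated molecules; every barrier below is an electronic energy in the gas phase. The members are compared by their endo transition states, and the exo ones are left out. At M06-2X/def2-TZVP one finds a barrier of 4.5 kcal/mol for the cyanomethyl member and of 7.3 kcal/mol for the methyl member; the cyanomethyl member's is the lower by 2.8 kcal/mol. For the cyanomethyl member the barrier at ωB97M-V/def2-TZVP is 4.4 kcal/mol, for the methyl member it is 7.4 kcal/mol; the gap is 3.0 kcal/mol, and the lower barrier is the cyanomethyl member's. The barriers move by -0.1 kcal/mol for the cyanomethyl member and by +0.1 kcal/mol for the methyl member between M06-2X/def2-TZVP and ωB97M-V/def2-TZVP; taken as the methyl member's barrier less the cyanomethyl member's, the gap is +2.8 kcal/mol at M06-2X/def2-TZVP and +3.0 kcal/mol at ωB97M-V/def2-TZVP, a move of 0.2 kcal/mol. Taking the counted pairs of the class together, 128 pairs of 141 reactions, barriers move by 0.2 kcal/mol in the median, gaps by 0.2 kcal/mol, each taken without its sign; in eight of ten pairs the gap moves by 0.4 kcal/mol at most; counted over the 89 pairs whose gap is called at M06-2X/def2-TZVP: the same order at ωB97M-V/def2-TZVP in 85, the other order in none, too close to call in 4; the count takes in this pair too. When a further pair of the class is taken up, the gap at M06-2X/def2-TZVP carries over to ωB97M-V/def2-TZVP as it is, within 0.4 kcal/mol in eight cases of ten; the barriers themselves move no further in this class: 0.2 kcal/mol in the median against 0.2 kcal/mol; these numbers are on the change of level alone, not on how true either level is. This pair's own move of the gap, 0.2 kcal/mol, lies within the 0.4 kcal/mol that covers eight cases of ten; and the order stands: the lower barrier is the cyanomethyl member's at M06-2X/def2-TZVP and at ωB97M-V/def2-TZVP.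

How often such an estimate holds was counted on some computed cases of the class; for further cases it may hold less often.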